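Reading `c1n(CCOC(=O)C)nnc1C(NC[C:1]#[CH:6])=O.c1(F)ccc(cc1)C[N:9]=[N+:5]=[N-:7]>>C(=O)(NC[c:1]1[n:7][n:5][n:9]([cH:6]1)Cc1ccc(cc1)F)c1nnn(CCOC(=O)C)c1`, the bonds to make are C6-N9 and C1-N7. No bond has to break outright in this drawing: every atom of both reactants stands in the product. This is a cycloaddition of an azide to a terminal alkyne that gives the 1,4-triazole.

Now for what sits around the reacting atoms. On the alkyne, C6 is the terminal carbon and carries only a hydrogen, while C1 carries the methylene that ties the alkyne to the amide nitrogen. On the azide, N9 carries the benzylic methylene of the fluorobenzyl group, N5 is the middle nitrogen, and N7 is the bare terminal nitrogen. The acetate ester and the existing triazole hold no reacting atom. The product shows a new five-membered ring beside the triazole that the substrate brings along.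

For the questions below, charges and Wiberg bond orders stem from GFN2-xTB. How long are C6-N9 and C1-N7 at the transition state, and how far has each got? What has become of the triple bond C6-C1, and of N9-N5 and N5-N7 in the azide? Which partner hands over charge? And what does the step cost? OrbMol v2 (a neural network potential) provided the coordinates and energies. The potential was fitted to ωB97M-V with def2-TZVPD. A small network trained on like steps at the potential's target DFT level corrected geometries and energies alike.

The optimised transition state has C6-N9 of length 2.14 Å and C1-N7 at 2.17 Å at the saddle. For scale, the closed ring has C6-N9 at 1.35 Å at the path's product end and C1-N7 measuring 1.36 Å at the path's product end. The new bonds carry C6-N9 with a bond order of 0.25 at the transition state and C1-N7 with a bond order of 0.25. The alkyne carbons have C6-C1 with a bond order of 2.60, and the azide nitrogens have N9-N5 with a bond order of 1.46 and N5-N7 with a bond order of 2.10. On the charge question, the substrate has given up electron density at the transition state, and the fluorobenzyl azide has taken up electron density at the saddle point.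

Now the cost. For the energies, the scale is gas-phase electronic energy, from the two partners' complex. The step has to clear a barrier that comes to 28.8 kcal/mol. And where does the step finish? The calculation puts it at an energy change of -70.2 kcal/mol from start to end of the path. The barrier counts from one conformer and arrangement of the partners, and a lower one is not ruled out.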